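Begin at the reactant end of the path, with two molecules on the board in front of you: `CC(=O)O[C:5]1=[CH:4]CCC1.C[C:7](=[O:3])[O:8][OH:6]>>CC(=O)O[C@:5]12CCC[C@H:4]1[O:6]2.C[C:7]([OH:3])=[O:8]`. The step drawn here, read from left to right, is an epoxidation of an alkene by a peracid (the Prilezhaev reaction). On the left you see a five-membered ring of carbon atoms with one double bond, and an ester group joined through its oxygen to one carbon of that double bond. Beside it stands the peracid, a methyl group on a carbonyl carbon that carries an oxygen-oxygen chain. Now put the labels on. C5 and C4 are the two carbons of the double bond, and C5 bears the ester oxygen. In the peracid, H6 sits on O6, O6 is joined to O8, O8 is joined to C7, and O3 is the carbonyl oxygen on C7. On the right you find a three-membered ring of two carbons and one oxygen, fused to the five-membered ring, and next to it the carboxylic acid.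

Write down what has to change. C5-O6 forms and C4-O6 forms, and C5-C4 drops to a single bond. O6-O8 breaks and O6-H6 breaks, while H6-O3 forms. In the acid, O8-C7 rises to a double bond and C7-O3 drops to a single bond. Note which oxygen goes to the ring: it is O6, the one that bears H6.

Now walk along the path with me. From here on, energies are given in electronic energy at B3LYP-D3(BJ)/def2-SVP in the gas phase and a barrier is counted from the complex of the two partners, unless something else is named. Bond orders are Wiberg bond orders in the IAO basis. Put your eye on O6 and on H6: at 2% of the stretch of the path in which the bonds change, the electronic energy at B3LYP-D3(BJ)/def2-SVP in the gas phase is 11.6 kcal/mol above the complex of the two partners, with C5-O6 at 2.54 Å (bond order 0.04), C4-O6 at 2.42 Å (0.06), H6-O3 at 1.76 Å (0.09), O6-H6 at 0.99 Å (0.76), O6-O8 at 1.50 Å (0.89).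

Where does the transition state lie? 27% of the stretch of the path in which the bonds change lies before the transition state. What do the bonds around O6 look like at that saddle point? At 27% of the stretch of the path in which the bonds change, the electronic energy at B3LYP-D3(BJ)/def2-SVP in the gas phase is 18.3 kcal/mol above the complex of the two partners, with C5-O6 at 2.28 Å (bond order 0.17), C4-O6 at 2.09 Å (0.30), H6-O3 at 1.69 Å (0.13), O6-H6 at 1.00 Å (0.74), O6-O8 at 1.81 Å (0.53). By the second measure, the several forming and breaking bonds have made 23% of their change in bond order at the transition state, on average: by that measure (under 40% early, over 60% late) it is early; where it lies on the way, in per cent of the stretch, is another measure.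

How high is that saddle point? The calculation gives a barrier that comes to 18.3 kcal/mol above the complex of the two partners, in electronic energy at B3LYP-D3(BJ)/def2-SVP in the gas phase. Right beside it stands a barrier that comes to 26.0 kcal/mol above the complex of the two partners, in electronic energy at ωB97M-V/def2-TZVP//B3LYP-D3(BJ)/def2-SVP in the gas phase.

Which bonds have come further at the saddle point? At the transition state, O6-O8 is further along than O6-H6, and at the transition state, H6-O3 is less advanced than C4-O6. The path has a single stage.

Do the bonds change together or one after the other? Along the path O6-H6 lags behind O6-O8, and along the path C5-O6 lags behind C4-O6. Take H6 now: along the path H6-O3 and O6-H6 change together. Then look at O6 and its three heavy-atom contacts: O6-O8 is half changed at 30% of the stretch of the path in which the bonds change, C4-O6 is half changed at 37% of that stretch, and C5-O6 is half changed at 69% of that stretch.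

Now read O6 and H6 again: at 98% of the stretch of the path in which the bonds change, the electronic energy at B3LYP-D3(BJ)/def2-SVP in the gas phase is 34.6 kcal/mol below the complex of the two partners, with C5-O6 at 1.62 Å (bond order 0.76), C4-O6 at 1.42 Å (0.91), H6-O3 at 1.00 Å (0.70), O6-H6 at 1.61 Å (0.15), O6-O8 at 2.50 Å (0.01). At 98% of that stretch the path is not yet at its end: the energy there lies 18.0 kcal/mol above the minimum at the product end of the path. For the step you get a -52.6 kcal/mol reaction energy between the minima at the two ends of the path, in electronic energy at B3LYP-D3(BJ)/def2-SVP in the gas phase.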